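In `C[N+:1](C)([O-:6])[CH2:7]/[CH:5]=[CH:4]/C1OCCO1>>C[N:1](C)[O:6][C@@H:4](C1OCCO1)[CH:5]=[CH2:7]`, the bond to be made is C4-O6 and the bond to be broken is C7-N1. As drawn, from left to right, this step is a [2,3]-Meisenheimer rearrangement of an allylic amine oxide. The reactant is a neutral molecule with two formal charges: N1 carries the positive charge and bears two methyl groups, the oxide oxygen O6 with the negative charge, and the methylene carbon C7. C7 is attached to C5, and C5 is joined by a double bond to C4, with the chain drawn trans across that double bond. C4 carries one hydrogen and a five-membered ring holding two oxygen atoms, attached through the ring carbon that stands between those oxygens. The atoms O6, N1, C7, C5 and C4 make up an unbranched chain, with O6 and C4 at its two ends. In the step, C4-C5 drops to a single bond and C5-C7 rises to a double bond. The product carries no formal charges: O6 now links N1 to C4, C4 is a stereocentre bearing O6, the ring, C5 and hydrogen, and C5 and C7 form a terminal vinyl group. Barriers from the reactant at its lowest located minimum, in electronic energy, in the gas phase, on geometries optimised at B3LYP-D3(BJ)/def2-SVP. The barrier of this step: 9.0 kcal/mol at B3LYP-D3(BJ)/def2-SVP; 19.7 kcal/mol at ωB97M-V/def2-TZVP; the move, +10.7 kcal/mol. The class's own record, 91 steps computed alike: a median move of +10.7 kcal/mol, eight of ten from +8.9 kcal/mol to +11.9 kcal/mol: this step lies inside that span. On a next step computed alike the B3LYP-D3(BJ)/def2-SVP barrier and the class's median together estimate the barrier that ωB97M-V/def2-TZVP would give, allowance 1.8 kcal/mol: the sum lay that near in eight of ten or more of the steps counted. With no median added, this step's two barriers, 9.0 kcal/mol and 19.7 kcal/mol, are 10.7 kcal/mol apart; the median puts the sum at 19.7 kcal/mol, a distance of 0.0 kcal/mol: within the allowance. This step is one of the 91 steps counted.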